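`[H]/[N:3]=[C:9](/NC=O)[O:7][CH3:1]`

Four atoms make up the ring in which everything changes: C1, O7, C9 and N3. That is read straight off the reaction, `[H]/[N:3]=[C:9](/NC=O)[O:7][CH3:1]>>O=CN[C:9]([NH:3][CH3:1])=[O:7]`. In the reactant `[H]/[N:3]=[C:9](/NC=O)[O:7][CH3:1]` the methyl carbon C1 hangs on O7, O7 is bonded to C9, and C9 carries a double bond to N3, which bears one hydrogen. In the product `[CH3:1][NH:3][C:9](=[O:7])NC=O` the methyl group sits on N3. So C1-N3 forms and C1-O7 breaks; O7-C9 rises to a double bond and C9-N3 drops to a single bond. C9 also carries a nitrogen with a formyl group on it, drawn alike on both sides.

What has to be known before a barrier can be discussed? How long are the two bonds to the methyl carbon at the saddle point? How far has each changed? Does the charge on the three atoms C1, O7 and N3 differ between reactant and saddle point?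

The energies at B97-D3/def2-mSVP are enthalpies in the gas phase, each side as the set optimised it: the energies and the saddle point come from the data set of Grambow, Pattanaik and Green, which checked that the motion of the imaginary mode fits the bonds that change and reports no path followed down from the saddle point. Ours, at B3LYP-D3(BJ)/def2-SVP on the set's geometries, are the bond orders (Wiberg, IAO basis), the IAO charges and any energy named at that level.

The lengths are the place to begin, and the optimised saddle point shows 2.14 Å for C1-N3 and 2.08 Å for C1-O7 at the transition state. Two reference values give these a scale: C1-O7 measuring 1.43 Å in the reactant, and C1-N3 measuring 1.46 Å in the product.

A length alone does not tell how much bonding is left. The bond orders speak to that, with C1-N3 with a bond order of 0.43 at the transition state and C1-O7 with a bond order of 0.40. Which of the two has made the greater share of its change? On that question: C1-N3 stands at 43% of its change in bond order, and C1-O7 stands at 59% of its change in bond order. At the transition state, C1-N3 is less advanced than C1-O7. The other side of the ring has O7-C9 with a bond order of 1.34 at the transition state and C9-N3 with a bond order of 1.51.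

Where does the saddle point stand between the two sides? In the calculation, the two forming and breaking bonds have made 51% of their change in bond order on average, and this is a central transition state. How evenly the changes go is expressed by a synchronicity of 0.84 at the transition state.

Does the methyl carbon take on charge while held between two atoms? The analysis assigns a charge of -0.18 e on C1 in the reactant, and then a charge of -0.18 e on C1 at the transition state. For the oxygen it finds a charge of -0.35 e on O7 in the reactant beside a charge of -0.49 e on O7 at the transition state. The nitrogen has a charge of -0.54 e on N3 in the reactant beside a charge of -0.51 e on N3 at the transition state.

Only now the height. How much does a methyl group held in a ring of four atoms cost? The computed answer is a 45.5 kcal/mol barrier above the reactant. How do the two sides compare? The two minima yield a reaction energy that comes to -19.9 kcal/mol. The way back then faces a reverse barrier of 65.5 kcal/mol above the product.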